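`c1ccc(C2([S@H+:7][SiH2-:1])CC2)cc1`

Start with the atoms as drawn. The carbon part is a three-membered ring with a phenyl group on one ring carbon. That substituted ring carbon is bonded to S7. S7 also holds H7 and Si1, and it carries a formal positive charge. Si1 carries a formal negative charge and two further hydrogens. Here is the step: `c1ccc(C2([S@H+:7][SiH2-:1])CC2)cc1>>c1ccc(C2([S:7][SiH3:1])CC2)cc1`.

As drawn, from left to right, this step is a shift of a hydrogen from sulfur to silicon in the Lewis adduct of a silylene with a single thiol molecule, the second half of the insertion into the S-H bond, computed in the gas phase.

Two bonds change as drawn: Si1-H7 forms and S7-H7 breaks. On the right, S7 holds two neighbours, Si1 and the ring carbon, and Si1 holds three hydrogens. Both formal charges are gone from the product. The three-membered ring and the phenyl group look the same on both sides of the arrow, and H7 is the one atom that travels.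

Anyone planning around this step has a few plain questions. How high is the barrier to moving that hydrogen? From which point on the energy surface is the climb counted? How far does the number move when the same geometries are taken to other levels? And where does the step end in energy?

The terms of the count come first: energies are given in electronic energy at ωB97M-V/def2-TZVP//B3LYP-D3(BJ)/def2-SVP in the gas phase and a barrier is counted from the reactant at its lowest located minimum, unless something else is named. Moving H7 from S7 to Si1 costs a 19.8 kcal/mol barrier at ωB97M-V/def2-TZVP//B3LYP-D3(BJ)/def2-SVP in the gas phase, in electronic energy, above the reactant at its lowest located minimum.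

A barrier always has a starting point, and here the path has one of its own, the minimum at its reactant end. The same saddle point also carries a 17.6 kcal/mol barrier at ωB97M-V/def2-TZVP//B3LYP-D3(BJ)/def2-SVP in the gas phase, in electronic energy, above the minimum at the reactant end of the path.

Now the method. The geometries stay put, and only the way of getting the energy from them changes. Side by side, the barrier in electronic energy above the reactant at its lowest located minimum in the gas phase, always with the saddle point and the minima on both sides as optimised at B3LYP-D3(BJ)/def2-SVP, comes to 15.4 kcal/mol at B3LYP-D3(BJ)/def2-SVP, 19.5 kcal/mol at M06-2X/6-31G(d), 18.7 kcal/mol at M06-2X/def2-TZVP and 19.8 kcal/mol at ωB97M-V/def2-TZVP. Taking the shifts one at a time, in electronic energy in the gas phase, the change from B3LYP-D3(BJ)/def2-SVP to M06-2X/6-31G(d)//B3LYP-D3(BJ)/def2-SVP raises the barrier, counted from the reactant at its lowest located minimum, by 4.1 kcal/mol. Likewise, in electronic energy in the gas phase, the change from B3LYP-D3(BJ)/def2-SVP to M06-2X/def2-TZVP//B3LYP-D3(BJ)/def2-SVP raises the barrier, counted from the reactant at its lowest located minimum, by 3.3 kcal/mol.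

That leaves the far side of the saddle point, where the hydrogen has arrived on silicon. The step shows a -47.4 kcal/mol reaction energy at ωB97M-V/def2-TZVP//B3LYP-D3(BJ)/def2-SVP in the gas phase, in electronic energy, between the minima at the two ends of the path. The same path shows a -46.1 kcal/mol reaction energy at B3LYP-D3(BJ)/def2-SVP in the gas phase, in electronic energy, between the minima at the two ends of the path.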